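`CC[O-:2].CC(C)[CH2:6][Br:9]`

Good morning, and let us take this one slowly. You have two bonds to keep in view: O2-C6 has to form and C6-Br9 has to break, and the reaction as drawn is `CC[O-:2].CC(C)[CH2:6][Br:9]>>CC[O:2][CH2:6]C(C)C.[Br-:9]`. As drawn, from left to right, this step is a bimolecular nucleophilic substitution of an alkyl halide by an anion.

Read the left-hand side with me. In `CC[O-:2]` you see a two-carbon chain ending in O2, and O2 carries the formal negative charge. In `CC(C)[CH2:6][Br:9]` the atom to watch is C6, a methylene carbon with Br9 on one side and, on the other, a carbon that bears two methyl groups. Now the right-hand side. In `CC[O:2][CH2:6]C(C)C` O2 sits between the two-carbon chain and C6, and the formal charge on O2 is gone. Br9 stands alone as `[Br-:9]`, and the negative charge now sits there. Count the neighbours of C6 on each side: on the left it holds Br9, on the right it holds O2, and its carbon neighbour stays the same. Every other bond stands as drawn on both sides. Take a moment with the labels; you will need them at every stop on the path.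

The drawings give you the start and the finish, and what lies between them comes from the calculation. Two conventions come first. To begin with, energies are given in electronic energy at B3LYP-D3(BJ)/ma-def2-SVP (with p functions on hydrogen) in a conductor-like polarizable continuum model of acetonitrile and a barrier is counted from the complex of the two partners, unless something else is named; the geometries were optimised in that medium too. Also, the charges are IAO charges and the bond orders are of Wiberg's kind, in the IAO basis.

Now the path itself. The path runs in one stage. Where on that path does the transition state lie? 32% of the stretch of the path in which the bonds change lies before the transition state. How high does it stand? In the calculation you find a 7.3 kcal/mol barrier at B3LYP-D3(BJ)/ma-def2-SVP (with p functions on hydrogen) in a conductor-like polarizable continuum model of acetonitrile, in electronic energy, above the complex of the two partners, and beside it stands an 8.9 kcal/mol barrier at ωB97M-V/def2-TZVP//B3LYP-D3(BJ)/ma-def2-SVP (with p functions on hydrogen) in a conductor-like polarizable continuum model of acetonitrile, in electronic energy, above the complex of the two partners. Is that transition state early or late? Early or late is judged here by the bond orders: on average the two forming and breaking bonds have come 31% of their way at the transition state (early under 40%, late over 60%), which makes it early; the place on the way, in per cent of the stretch, is a second measure.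

Walk on along the path with me. Put one finger on O2-C6 and the other on C6-Br9, and read both at each stop. Once 49% of the stretch of the path in which the bonds change lies behind, the electronic energy at B3LYP-D3(BJ)/ma-def2-SVP (with p functions on hydrogen) in a conductor-like polarizable continuum model of acetonitrile has come to 4.6 kcal/mol above the complex of the two partners; O2-C6 measures 2.15 Å (bond order 0.42), C6-Br9 measures 2.51 Å (0.36). Stay with C6, the atom that both bonds share. Once 100% of that stretch lies behind, the energy has come to -29.5 kcal/mol; O2-C6 measures 1.53 Å (bond order 0.89), C6-Br9 measures 2.95 Å (0.04). At 100% of that stretch the path is not yet at its end: the energy there lies 19.9 kcal/mol above the minimum at the product end of the path. Overall the calculation gives a reaction energy of -49.4 kcal/mol at B3LYP-D3(BJ)/ma-def2-SVP (with p functions on hydrogen) in a conductor-like polarizable continuum model of acetonitrile, in electronic energy, between the minima at the two ends of the path.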